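`C[C:4](=[O:8])[SiH2:9]c1ccc(Br)cc1`

Student: What changes between the atoms of this acylsilane, and what barrier does the step carry?

Tutor: The drawing puts a methyl group and a silyl group on the carbonyl carbon C4: `C[C:4](=[O:8])[SiH2:9]c1ccc(Br)cc1>>C[C:4][O:8][SiH2:9]c1ccc(Br)cc1`. The step drawn here, read from left to right, is a 1,2-shift of silicon from carbon to oxygen in an acylsilane. In the reactant, C4 has three partners: the methyl carbon, O8 through a double bond and Si9 through a single bond. O8 has C4 as its only partner. Si9 bears two hydrogens and a benzene ring, and that ring carries a bromine para to the silicon. Now read the product. The new bond Si9-O8 forms, and the bond Si9-C4 breaks: the silicon passes from C4 to O8. The bond C4-O8 drops to a single bond. O8 links C4 and Si9 in the product. C4 has two partners there, the methyl carbon and O8, and it is drawn as a neutral carbene centre.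

No structure was relaxed in a solvent model: each such model acts on the gas-phase geometries as they are; barriers are told in electronic energy, at B3LYP-D3(BJ)/def2-SVP; the zero of every barrier is the reactant at its lowest located minimum. For this step a barrier of 34.8 kcal/mol in the gas phase stands beside one of 35.8 kcal/mol in a conductor-like polarizable continuum model of acetonitrile; that makes a shift of +1.0 kcal/mol. Taking the 105 counted steps of the class together, this change of medium moves the barrier by +1.0 kcal/mol in the median; +0.2 kcal/mol to +1.7 kcal/mol covers eight of ten steps; this step belongs to those counted and lies within that span. If a further step of this class is in question, the barrier in the gas phase plus 1.0 kcal/mol serves as the estimate of the one in the conductor-like model of acetonitrile; the margin that goes with the estimate is 0.8 kcal/mol, the farthest that the span runs from its median; the margin is as wide as the shift scatters in the class and says nothing of a model's accuracy; more than half of the median shift is margin here (0.8 kcal/mol of 1.0 kcal/mol): the direction carries to a further step, the size much less so. Put to this step, the rule gives 34.8 kcal/mol plus 1.0 kcal/mol, or 35.8 kcal/mol: to the tenth the barrier computed in the conductor-like model of acetonitrile; with nothing added the gap would be 1.0 kcal/mol. With the geometries unchanged, a better level, ωB97M-V/def2-TZVP, gives this step a gas-phase barrier of 27.1 kcal/mol.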